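Which bonds have to be made and broken in this step? Read them off the drawing with me: `CC[S@@:8](=O)[O:3][CH2:1][C:2]#[C:4]c1cccc(C(F)(F)F)c1>>CC[S:8](=O)(=[O:3])[C:4](c1cccc(C(F)(F)F)c1)=[C:2]=[CH2:1]`. As drawn, from left to right, this step is a [2,3] rearrangement of a propargyl sulfinate to an allenyl sulfone. C4-S8 is the new bond on the product side, and C1-O3 is gone. What do you have on the left? A sulfinate ester. S8 carries an ethyl group, an unlabelled oxygen doubly bound to it and O3 singly bound to it, and S8 is drawn as a stereocentre. O3 is bonded to C1, a methylene carbon, and C1 is joined to C2, one end of the triple bond C2-C4. At the other end of that triple bond, C4 bears a phenyl ring with a trifluoromethyl group in the meta position. And what do you have on the right? An allenyl sulfone. S8 is bonded to the ethyl group, to two doubly bound oxygens and to C4, and the drawing marks no stereocentre at sulfur. O3-S8 rises to a double bond. C2-C1 rises to a double bond. C4-C2, triple on the left, is drawn double on the right. Which atom is which in the allene? C2 is its middle carbon, C1 its methylene end and C4 its substituted end. The two levels differ in how the energy is computed, not in the structures: the geometries are those of B3LYP-D3(BJ)/def2-SVP; each reaction energy is taken between the reactant and the product, each at its lowest located minimum; the comparison is of electronic energies in the gas phase. For this step the calculation gives a reaction energy of 1.1 kcal/mol at B3LYP-D3(BJ)/def2-SVP and of -12.4 kcal/mol at B3LYP-D3(BJ)/def2-TZVP; the shift is -13.5 kcal/mol; so the reaction energy changes sign with the level. Within the class, over 85 counted steps, shifts run from -15.3 kcal/mol to -13.0 kcal/mol in eight cases of ten, with a median of -14.3 kcal/mol; not among those counted, this step lies inside that span. On a further step of the class, the reaction energy at B3LYP-D3(BJ)/def2-TZVP is estimated as the one at B3LYP-D3(BJ)/def2-SVP less 14.3 kcal/mol, usually to within 1.3 kcal/mol (how far that span reaches from its median); it is the shift's spread that the margin measures: how near either level comes to the true value is another matter. For this step the rule yields 1.1 kcal/mol less 14.3 kcal/mol, that is -13.2 kcal/mol; the value computed at B3LYP-D3(BJ)/def2-TZVP is -12.4 kcal/mol; the difference, 0.8 kcal/mol, is inside the margin; without the median shift the two values lie 13.5 kcal/mol apart.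

How often such an estimate holds was counted on some computed cases of the class; for further cases it may hold less often.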